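Start with the drawing. The diene `[CH2:9]=[CH:4][C:6](=[CH2:2])C1CC1` carries a cyclopropyl group on C6, one of its two inner carbons, and C4, the other inner carbon, bears only a hydrogen. Its two methylene ends are C2, joined to C6, and C9, joined to C4. The alkene `[CH2:5]=[C:1](Cl)C=O` has a chlorine and a formyl group together on C1, while C5 is a bare methylene end.

However the two molecules meet, the same things happen to the bonds already there. C4-C6 rises to a double bond. C9-C4 drops to a single bond, C6-C2 drops to a single bond, and C1-C5 drops to a single bond. A ring of six carbons closes, with C1 as a ring carbon holding both the chlorine and the formyl group.

The fork lies in which ends find each other. In one pairing C9-C1 forms and C2-C5 forms. This pairing goes by the name para, and the reaction reads `C1CC1[C:6]([CH:4]=[CH2:9])=[CH2:2].O=C[C:1](Cl)=[CH2:5]>>O=C[C@@:1]1(Cl)[CH2:9][CH:4]=[C:6](C2CC2)[CH2:2][CH2:5]1`. In the other pairing C9-C5 forms and C2-C1 forms. This one goes by the name meta, and it leads to `O=C[C@@]1(Cl)CCC=C(C2CC2)C1`. Each pairing comes in two forms, endo and exo, with the same bonds made, and there the name alone tells them apart. That gives four paths: endo para, exo meta, exo para and endo meta. In all four the reacting atoms form a ring of six atoms at the transition state, and the diene is s-cis.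

Two questions stand open. How high is the barrier on each path? And what does the choice of ends, or of endo and exo, do to it?

Throughout, barriers are counted from the separated molecules; unless something else is named they are given in electronic energy, in the gas phase, at ωB97M-V/def2-TZVP//B3LYP-D3(BJ)/def2-SVP. For the changing bonds, bond orders are Wiberg bond orders in the IAO basis and charges are IAO charges, at B3LYP-D3(BJ)/def2-SVP.

On the endo para path the new bonds are C9-C1 and C2-C5. Here the two forming bonds have made 31% of their change in bond order on average at the transition state of the endo para path. This path has a barrier of 12.4 kcal/mol in electronic energy above the separated molecules at ωB97M-V/def2-TZVP//B3LYP-D3(BJ)/def2-SVP in the gas phase on the endo para path.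

The exo meta path pairs C9-C5 with C2-C1. Here the two forming bonds have made 33% of their change in bond order on average at the transition state of the exo meta path. This path has a barrier of 15.8 kcal/mol in electronic energy above the separated molecules at ωB97M-V/def2-TZVP//B3LYP-D3(BJ)/def2-SVP in the gas phase on the exo meta path.

The exo para path makes C9-C1 and C2-C5 again. Here the two forming bonds have made 32% of their change in bond order on average at the transition state of the exo para path. It comes to a barrier of 14.2 kcal/mol in electronic energy above the separated molecules at ωB97M-V/def2-TZVP//B3LYP-D3(BJ)/def2-SVP in the gas phase on the exo para path.

The endo meta path makes C9-C5 and C2-C1. Here the two forming bonds have made 33% of their change in bond order on average at the transition state of the endo meta path. It shows a barrier of 14.8 kcal/mol in electronic energy above the separated molecules at ωB97M-V/def2-TZVP//B3LYP-D3(BJ)/def2-SVP in the gas phase on the endo meta path.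

Now endo against exo, on the para pairing. The endo para path is favoured over the exo para path, of the paths computed. In numbers, going from the endo para path to the exo para path raises the barrier in electronic energy above the separated molecules at ωB97M-V/def2-TZVP//B3LYP-D3(BJ)/def2-SVP in the gas phase by 1.8 kcal/mol, from 12.4 kcal/mol to 14.2 kcal/mol.

Then the choice of ends. With endo kept, the barrier in electronic energy above the separated molecules at ωB97M-V/def2-TZVP//B3LYP-D3(BJ)/def2-SVP in the gas phase on the endo para path, 12.4 kcal/mol, is lower than that on the endo meta path, 14.8 kcal/mol. With exo kept, the barrier in electronic energy above the separated molecules at ωB97M-V/def2-TZVP//B3LYP-D3(BJ)/def2-SVP in the gas phase on the exo para path, 14.2 kcal/mol, is lower than that on the exo meta path, 15.8 kcal/mol. Across the four paths the calculation finds a range of 3.4 kcal/mol between the lowest and the highest value of the barrier in electronic energy above the separated molecules at ωB97M-V/def2-TZVP//B3LYP-D3(BJ)/def2-SVP in the gas phase in the series.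

Do the products differ in energy? Computed, in rising order of the reaction energy in electronic energy between the separate, relaxed molecules of the two sides at ωB97M-V/def2-TZVP//B3LYP-D3(BJ)/def2-SVP in the gas phase: the endo para path, -49.7 kcal/mol, and the exo para path, -49.7 kcal/mol, and the exo meta path, -49.6 kcal/mol, and the endo meta path, -49.5 kcal/mol, about the same.

How do the transition states compare? To begin with, the transition state is early in all four paths. Does one new bond run ahead of the other? For the para pairing, at the transition state of the endo para path, C2-C5 is further along than C9-C1, and at the transition state of the exo para path, C2-C5 is further along than C9-C1. For the meta pairing, at the transition state of the endo meta path, C2-C1 is less advanced than C9-C5, and C9-C5 is further along than C2-C1 at the transition state of the exo meta path. How evenly do the two bonds grow? Here the calculation has them in rising order of the synchronicity at the transition state: the endo para path, 0.44, and the exo para path, 0.47, about the same; the endo meta path, 0.56, and the exo meta path, 0.59, about the same.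

What about the two reacting carbons of the alkene? The optimised structures show C1 with a charge of -0.09 e at the transition state of the endo para path and C5 with a charge of -0.23 e. Next comes C1 with a charge of -0.07 e at the transition state of the endo meta path and C5 with a charge of -0.24 e.

For comparison, the endo para path also has a barrier of 3.3 kcal/mol in electronic energy above the separated molecules at B3LYP-D3(BJ)/def2-SVP in the gas phase on the endo para path. The exo para path also has a barrier of 5.5 kcal/mol in electronic energy above the separated molecules at B3LYP-D3(BJ)/def2-SVP in the gas phase on the exo para path.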